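Take a look at the step as drawn: `C/[N:9]=[N+:6](\C)[N-:1]C.c1coc([C:2]#[CH:8])n1>>C[N:9]1[N:6](C)[N:1](C)[C:2](c2ncco2)=[CH:8]1`. Which groups sit on the reacting atoms? On the left you have a chain of three nitrogens, N9, N6 and N1, and each of them carries a methyl group. The other molecule, `[CH:8]#[C:2]c1ncco1`, is an oxazole ring with an alkyne on the ring carbon between oxygen and nitrogen: C2 bears that ring, and C8, the end of the alkyne, bears a hydrogen.

The step drawn here, read from left to right, is a 1,3-dipolar cycloaddition of an azimine to an alkyne.

What do you see in the nitrogen chain of `C/[N:9]=[N+:6](\C)[N-:1]C`? N9 is double-bonded to N6, N6 has a formal plus charge, and N1 has a formal minus charge. Which bonds are new on the right? There are two: N9-C8 forms at one end of the chain, and N1-C2 forms at the other. And what is gone? No bond is lost outright, but two change their order as drawn: N9-N6 drops to a single bond, and the triple bond C8-C2 drops to a double bond. So two molecules have become one, `CN1C=C(c2ncco2)N(C)N1C`. It has a five-membered ring of three nitrogens and two carbons, and you find no formal charge on any of its atoms.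

In this class two molecules become one; geometries, harmonic frequencies and energies are all computed at B3LYP-D3(BJ)/def2-SVP in the gas phase; each reaction energy is the difference between the separate, relaxed molecules of the two sides: what the product side has, less what the reactant side has. This step has an electronic reaction energy of -59.3 kcal/mol; with zero-point energy it stands at -55.4 kcal/mol: a correction of +3.9 kcal/mol. The correction is a change in zero-point energy, the energy that every vibration keeps even at absolute zero: one molecule made from two has more vibrations than the two had together. For the 22,029 computed steps of whatever class in which two molecules become one, the largest with 28 non-hydrogen atoms, the correction has a median of +4.5 kcal/mol, and four in five lie between +3.4 kcal/mol and +5.6 kcal/mol; so a step of no known class is estimated by its electronic reaction energy plus 4.5 kcal/mol, with 1.1 kcal/mol as the margin. That count is mostly of cycloadditions, though, and a whole class of any kind can lie outside its margin. Among 413 counted steps of this class the median correction is +4.1 kcal/mol; +3.6 kcal/mol to +4.5 kcal/mol holds four in five; this step's own correction lies inside that range. With the class known, add 4.1 kcal/mol to a further step's electronic reaction energy to get the one with zero-point energy, with a margin of 0.5 kcal/mol, as far as that range reaches from the median; the two margins come from how far the corrections scatter; the error of the level itself is in neither. Worked on this step, the rule by the count of molecules gives -54.8 kcal/mol; computed: -55.4 kcal/mol; 0.6 kcal/mol apart, inside the count's margin of 1.1 kcal/mol. By the class's rule the estimate is -59.3 kcal/mol plus 4.1 kcal/mol, or -55.2 kcal/mol: a gap of 0.2 kcal/mol to the computed -55.4 kcal/mol, inside that rule's margin of 0.5 kcal/mol; the nearer estimate is the class's.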